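In `CO[B:9](OC)[CH2:5]/[CH:2]=[CH:4]/Cl.c1coc([CH:8]=[O:6])n1>>CO[B:9](OC)[O:6][C@@H:8](c1ncco1)[C@H:4](Cl)[CH:2]=[CH2:5]`, the bonds C4-C8 and B9-O6 have to form and the bond C5-B9 has to break. The step drawn here, read from left to right, is an allylboration of an aldehyde. In the boron partner on the left, B9 carries two methoxy groups and the methylene carbon C5. C5 is joined to C2, and C2 is double-bonded to C4, which bears the chlorine. In the aldehyde, C8 is double-bonded to O6 and joined to a ring of five atoms. In the drawn product, C4-C2 drops to a single bond, C2-C5 rises to a double bond and O6-C8 drops to a single bond. At the saddle point the reacting atoms form a ring of six atoms, and its shape is a boat.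

How high is the barrier of this saddle point? From which starting point is it counted, and how does the number move with the level of theory? Energies are given in electronic energy at ωB97M-V/def2-TZVP//B3LYP-D3(BJ)/def2-SVP in the gas phase, unless something else is named, and a barrier is counted from the separated molecules. The calculation arrives at a barrier of 17.8 kcal/mol in electronic energy above the separated molecules at ωB97M-V/def2-TZVP//B3LYP-D3(BJ)/def2-SVP in the gas phase. The same saddle point also carries a barrier of 24.3 kcal/mol in electronic energy above the complex of the two partners at ωB97M-V/def2-TZVP//B3LYP-D3(BJ)/def2-SVP in the gas phase. How far apart do the two zeros lie at the level of the geometries? Counted from the complex of the two partners the barrier in electronic energy at B3LYP-D3(BJ)/def2-SVP in the gas phase is 10.3 kcal/mol higher than counted from the separated molecules. Keep basis-set superposition in mind: with a double-zeta basis, partners that sit close use each other's basis functions, so the complex and the saddle point both come out a few kcal/mol too low relative to the separated molecules.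

The next variable is the level of theory, with the structures held fixed. What does each level give for the one saddle point? With the saddle point and the minima on both sides kept as optimised at B3LYP-D3(BJ)/def2-SVP, the barrier in electronic energy above the separated molecules in the gas phase comes to 9.2 kcal/mol at B3LYP-D3(BJ)/def2-SVP, 15.8 kcal/mol at M06-2X/def2-TZVP, 7.4 kcal/mol at PBE0-D3(BJ)/def2-SVP, 21.4 kcal/mol at ωB97X-D/def2-TZVP and 17.8 kcal/mol at ωB97M-V/def2-TZVP. Each of these values can also be read as a shift against the level of the geometries. Set against B3LYP-D3(BJ)/def2-SVP, M06-2X/def2-TZVP//B3LYP-D3(BJ)/def2-SVP raises the barrier, counted from the separated molecules, by 6.6 kcal/mol, both in electronic energy in the gas phase. In the same comparison, set against B3LYP-D3(BJ)/def2-SVP, ωB97X-D/def2-TZVP//B3LYP-D3(BJ)/def2-SVP raises the barrier, counted from the separated molecules, by 12.2 kcal/mol, both in electronic energy in the gas phase. Third in this series, set against B3LYP-D3(BJ)/def2-SVP, PBE0-D3(BJ)/def2-SVP//B3LYP-D3(BJ)/def2-SVP lowers the barrier, counted from the separated molecules, by 1.9 kcal/mol, both in electronic energy in the gas phase.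

Where does the step lead? The path ends at `[CH2:5]=[CH:2][C@@H:4](Cl)[C@@H:8]([O:6][B:9](OC)OC)c1ncco1`, in which boron now carries three oxygen atoms and the chlorine stands on C4. The step shows a -33.4 kcal/mol reaction energy in electronic energy between the minima at the two ends of the path at B3LYP-D3(BJ)/def2-SVP in the gas phase. It also shows a -36.3 kcal/mol reaction energy in electronic energy between the minima at the two ends of the path at ωB97M-V/def2-TZVP//B3LYP-D3(BJ)/def2-SVP in the gas phase.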